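`C[C-:3](C)/[NH+:4]=[N:6]/O.[CH4:5]`

Two methyl groups sit on C3, the carbon with the formal negative charge. Next to it stands N4, which bears one hydrogen and the formal positive charge, and a hydroxyl group sits on N6. The other molecule is methane, whose carbon C5 bears H5 among its four hydrogens. The reaction as drawn is `C[C-:3](C)/[NH+:4]=[N:6]/O.[CH4:5]>>C[C:3](C)([NH:4][NH:6]O)[CH3:5]`.

The steps of one class all share one pattern of changing bonds between the same elements; in this step a carbon-carbon bond forms, a hydrogen-nitrogen bond forms, a carbon-hydrogen bond breaks and a nitrogen-nitrogen double bond becomes a single bond; the members are steps that start from two molecules, taken from a public data set and computed anew. The class takes in which changing bonds share an atom and leaves out all else in a structure; in size the members go up to 9 non-hydrogen atoms.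

What is each molecule? The charged one is an open chain of C3, N4, N6 and the hydroxyl oxygen, with a double bond between the two nitrogens and a formal charge on each of its two neighbouring atoms C3 and N4. Methane brings one carbon and its hydrogens, with no group on it.

Which bonds change between which atoms? C3-C5 forms at the carbon with the two methyl groups. C5-H5 breaks, and N6-H5 forms at the nitrogen with the hydroxyl group.

What is new in the product? It is a neutral molecule with neither formal charge. C3 now bears three methyl groups beside N4, and N6 bears the former H5 beside its hydroxyl group.

In this class two molecules meet at the saddle point; level, geometries and harmonic frequencies: B3LYP-D3(BJ)/def2-SVP, gas phase; both barriers count from the separated molecules. Zero-point energy is what a molecule's vibrations keep at absolute zero; a barrier takes in its change from starting point to saddle point. The electronic barrier of this step, 43.4 kcal/mol, becomes 42.9 kcal/mol with zero-point energy: the correction amounts to -0.5 kcal/mol. Among 36 steps of this class the correction runs from -2.0 kcal/mol to -0.4 kcal/mol in four cases of five, with -1.1 kcal/mol as its median; the step told here lies inside that range. On a further step of the class take 1.1 kcal/mol off the electronic barrier and keep a margin of 0.9 kcal/mol: that held in at least four of five counted steps. 43.4 kcal/mol less 1.1 kcal/mol leaves 42.3 kcal/mol; computed: 42.9 kcal/mol; the gap, 0.6 kcal/mol, lies inside the margin.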